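Student: How high is the barrier of this step, and what does its transition state look like: `C[C:7](=O)[C:9](=[O:6])[C:1](N)=O>>[O+:6]#[C-:9].C[C:7](=O)[C:1](N)=O`?

Tutor: Let us begin with what the forecaster could see, and what it could not. It had the structures, the list of bonds that change, the level, the medium and the question. It had no number from the calculation: no energy, no length, no bond order. So read the drawing in the same way. The reactant has a chain of three carbonyl carbons. At one end stands C7, which carries the methyl group and its oxygen. In the middle stands C9, which carries O6. At the other end stands C1, which carries the amide nitrogen and its oxygen. On the product side, C9 and O6 stand alone as carbon monoxide, and the other molecule has C7 joined directly to C1. Three bonds of the skeleton are involved: C9-C1 breaks, C9-C7 breaks and C1-C7 forms.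

The forecaster pictured a concerted extrusion of the middle carbonyl. The forecaster pictured C7, C9 and C1 as a small triangle at the transition state. The forecaster thought of the step as an acyl migration with loss of the leaving carbon. The forecaster reasoned that the two carbonyls beside C9 should weaken the bonds around it somewhat. Against that, the forecaster argued that the amide nitrogen should make C1 less willing to accept the acetyl group, and that the acetyl carbonyl should make C7 a poor migrating group. The leaving carbon monoxide was expected to gain its stabilisation only once the triple bond was well developed. The forecaster concluded that the step should be intrinsically demanding and guessed its barrier from there. For the geometry, the forecaster expected the forming C1-C7 bond to be long but clearly engaged. The breaking C9-C1 bond should be stretched to a similar length. The forecaster also expected a central transition state, roughly midway between reactant and products.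

Now we can turn to the calculation, and to energies. One convention covers them: what follows is electronic energy at ωB97M-V/def2-TZVP on geometries from B3LYP-D3(BJ)/def2-SVP in the gas phase wherever nothing else is named, with each barrier counted from the minimum at the reactant end of the path. How do the two ends of the path compare? The calculation has a -7.6 kcal/mol reaction energy in electronic energy between the minima at the two ends of the path at ωB97M-V/def2-TZVP//B3LYP-D3(BJ)/def2-SVP in the gas phase. Next comes the climb that you asked about. With the saddle point and the minima on both sides kept as optimised at B3LYP-D3(BJ)/def2-SVP, the barrier in electronic energy above the minimum at the reactant end of the path in the gas phase comes to 47.1 kcal/mol at B3LYP-D3(BJ)/def2-SVP, 47.1 kcal/mol at M06-2X/def2-TZVP and 48.2 kcal/mol at ωB97M-V/def2-TZVP. The blind forecast of 52.0 kcal/mol for the barrier in electronic energy above the minimum at the reactant end of the path at ωB97M-V/def2-TZVP//B3LYP-D3(BJ)/def2-SVP in the gas phase came out 3.8 kcal/mol too high.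

What does the saddle point itself look like? The optimised structure has a single imaginary frequency of 419i cm-1. Take the forming bond, with C1-C7 at 1.55 Å at the product end of the path and C1-C7 at 2.06 Å at the transition state. The forecast of 2.05 Å for C1-C7 came out 0.01 Å too short, which counts as a hit. The bond on the amide side comes next, with C9-C1 at 1.56 Å at the reactant end of the path and C9-C1 at 2.17 Å at the transition state. The forecast of 2.05 Å for C9-C1 came out 0.12 Å too short, which counts as a hit. Placed side by side, C1-C7 at the transition state, 2.06 Å, is shorter than C9-C1, 2.17 Å. The remaining bond of the triangle has C9-C7 at 1.56 Å at the reactant end of the path and C9-C7 at 1.43 Å at the transition state.

Which of these bonds moves in the vibration that crosses the saddle point? Of the stretching of the three forming and breaking bonds in the imaginary mode, C1-C7 makes up 55%. Then of the stretching of the three forming and breaking bonds in the imaginary mode, C9-C1 makes up 43%. Finally, of the stretching of the three forming and breaking bonds in the imaginary mode, C9-C7 makes up 2%.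

Before we look at the electrons, a word on terms: by bond order is meant the Wiberg bond order in the IAO basis, by charge the IAO charge, at B3LYP-D3(BJ)/def2-SVP. The middle carbon has 0.27 e on C9 at the reactant end of the path and 0.41 e on C9 at the transition state. The acetyl carbon has 0.34 e on C7 at the reactant end of the path and 0.23 e on C7 at the transition state. The amide carbon has 0.38 e on C1 at the reactant end of the path and 0.36 e on C1 at the transition state.

At the saddle point the calculation has a C1-C7 bond order of 0.30, a C9-C1 bond order of 0.24 and a C9-C7 bond order of 1.10. The departing carbonyl has a C9-O6 bond order of 2.14. Comparing the two bonds at C9, the bond order of C9-C7 at the transition state, 1.10, is larger than that of C9-C1, 0.24.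

How do the bonds move along the path? Along the path the bonds change in one stage. How far has each one come at the saddle point? C1-C7 stands at 34% of its change in bond order at the transition state. For the bond on the amide side, C9-C1 stands at 72% of its change in bond order. For the third, C9-C7 stands at -21% of its change in bond order. The three forming and breaking bonds have made 29% of their change in bond order on average. The blind forecast that the transition state would be central does not hold: this is an early transition state.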